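The bonds to make and break in `C/[N+:7]([CH2-:5])=[CH:2]/C#N.CC(=O)N[CH:3]=[CH2:8]>>CC(=O)N[C@H:3]1[C@@H:2](C#N)[N:7](C)[CH2:5][CH2:8]1` can be read off the labels: C2-C3 forms, C5-C8 forms, and C3-C8 drops to a single bond. Nothing is drawn as breaking outright: each of the two molecules gives up a double bond as drawn, and the new single bonds join them at both ends.

Which ends of the two molecules meet? The ylide `[CH2-:5]/[N+:7](C)=[CH:2]\C#N` has a chain of three atoms: C5, a methylene end with a formal negative charge; N7, with a formal positive charge and a methyl group; and C2, which carries the cyano group and one hydrogen and is double-bonded to N7. The alkene `[CH2:8]=[CH:3]NC(C)=O` has two: C3 carries the nitrogen of the acetamide group, and C8 is the methylene end. The labels pair C2 with C3 and C5 with C8, so the two substituted carbons become neighbours and the two methylene carbons become neighbours.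

What ring comes out? The product `CC(=O)N[C@@H:3]1[CH2:8][CH2:5][N:7](C)[C@@H:2]1C#N` is a five-membered ring of N7, C2, C3, C8 and C5. N7 now has three single bonds, to C2, C5 and its methyl group, and bears no formal charge. C2 keeps the cyano group, C3 keeps the acetamide nitrogen, and C5 and C8 are ring methylene groups. C2 and C3 are stereocentres, and the drawn product fixes the configuration of each.

How is that ring reached? C2-C3 and C5-C8 form in the same step, and the transition state of that step has the exo shape. How high is the barrier at this saddle point?

No structure was relaxed in a solvent: each number there rests on single points at the gas-phase geometries and is set against the gas phase; energies are electronic, at B3LYP-D3(BJ)/def2-SVP, the barrier counted from the complex of the two partners; 0.5 kcal/mol or less counts as about the same. The calculation finds a barrier of 5.8 kcal/mol in the gas phase for this exo step.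

For acetonitrile, the conductor-like model lowers the barrier by 0.3 kcal/mol; SMD lowers it by 0.4 kcal/mol: both count as about the same as in the gas phase. For toluene, the conductor-like model leaves the barrier unchanged to the tenth of a kcal/mol; SMD lowers it by 0.1 kcal/mol: both count as about the same as in the gas phase. Between the two solvents in the conductor-like model the barrier differs by 0.3 kcal/mol, which counts as about the same.

The charges are IAO charges. The labelled atoms are C2, C3, C5, N7 and C8 as drawn: at them C2-C3 and C5-C8 form and C3-C8 drops to a single bond. Signs aside, the labelled atoms bear 0.18 e less charge at the transition state than at the reactant end of the path. Of every 100 steps computed alike whose labelled atoms bear over 0.10 e less charge, signs aside, at the transition state, acetonitrile in the conductor-like model lowers the barrier in 31, leaves it about the same in 36 and raises it in 33: this step is one of the 36 with about the same barrier; in SMD acetonitrile leaves this step's barrier about the same.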